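The groups on and next to the reacting atoms can be read straight off the drawing: `CC(=O)[C:2]#[N+:9][O-:3].c1coc([C:5]#[N:1])n1>>CC(=O)[c:2]1[n:9][o:3][c:5](-c2ncco2)[n:1]1`. As drawn, from left to right, this step is a 1,3-dipolar cycloaddition of a nitrile oxide to a cyano group. In the nitrile oxide `CC(=O)[C:2]#[N+:9][O-:3]`, an acetyl group sits on C2, the carbon end of the chain C2, N9, O3, with the ketone carbon bonded directly to C2. N9 carries the positive formal charge and O3 the negative one. In `[N:1]#[C:5]c1ncco1`, the cyano group, C5 and N1, is attached through C5 to an oxazole ring, and the ring carbon that holds it stands between the ring oxygen and the ring nitrogen. The C2-N1 bond forms between the carbon that bears the acetyl group and the cyano nitrogen. The O3-C5 bond forms between the oxide oxygen and the cyano carbon. The product `CC(=O)[c:2]1[n:9][o:3][c:5](-c2ncco2)[n:1]1` is an oxadiazole with no formal charges, and C2-N9 and N1-C5, triple bonds in the reactants, are drawn there as double bonds. The zero of every barrier is the separated molecules; nothing was optimised in a solvent model: the gas-phase geometries are kept, and the energy in such a model is computed on them as they are; the level is B3LYP-D3(BJ)/def2-SVP throughout, and the kind of energy is electronic. This step's barrier stands at 9.0 kcal/mol in the gas phase and at 10.5 kcal/mol in a conductor-like polarizable continuum model of toluene: the change of medium shifts the barrier by +1.5 kcal/mol. Among the steps counted for the class, 66 in all, a median shift of +2.0 kcal/mol is found, and a span of +1.4 kcal/mol to +2.7 kcal/mol for eight of ten; this step, itself counted, lies within that span. Where a further step of this class comes in, add 2.0 kcal/mol to the value in the gas phase, and the result estimates that step's barrier in the conductor-like model of toluene; the margin that goes with the estimate is 0.7 kcal/mol (so far does the span reach from its median); the margin is on the shift alone, not on how true the continuum model is. For the step at hand, 9.0 kcal/mol plus 2.0 kcal/mol gives 11.0 kcal/mol; in the conductor-like model of toluene the calculation finds 10.5 kcal/mol, so that 0.5 kcal/mol lies between the two, inside the margin; without the 2.0 kcal/mol of the rule the gap is 1.5 kcal/mol.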